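As someone who makes rings like these, I start with what does not change. Both paths begin from the same two molecules: `Clc1ccccc1[N:9]=[N+:3]=[N-:1]`, an azide on a chlorinated benzene ring, and `C/[CH:6]=[CH:4]\[N+](=O)[O-]`, an alkene with a methyl group on C6 and a nitro group on C4. The azide chain runs from N9, which carries the benzene ring, through N3 to the bare end atom N1. Whichever way the two molecules meet, the three nitrogens stay in a row and close up with the two alkene carbons into a ring of five atoms. The C6-C4 double bond drops to a single bond, and so does the N9-N3 double bond. Nothing leaves: every atom of both molecules ends up in the product. The benzene ring stays on N9, the nitro group on C4 and the methyl group on C6.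

The fork lies in which carbon goes to which nitrogen. On the nitro-bearing carbon at terminal nitrogen path, drawn as `Clc1ccccc1[N:9]=[N+:3]=[N-:1].C/[CH:6]=[CH:4]\[N+](=O)[O-]>>C[C@@H:6]1[N:9](c2ccccc2Cl)[N:3]=[N:1][C@@H:4]1[N+](=O)[O-]`, N9-C6 forms and N1-C4 forms. The nitro-bearing carbon at substituted nitrogen path, drawn as `Clc1ccccc1[N:9]=[N+:3]=[N-:1].C/[CH:6]=[CH:4]\[N+](=O)[O-]>>C[C@@H:6]1[N:1]=[N:3][N:9](c2ccccc2Cl)[C@@H:4]1[N+](=O)[O-]`, pairs the atoms the other way: N9-C4 forms and N1-C6 forms. In `C[C@H:6]1[C@@H:4]([N+](=O)[O-])[N:1]=[N:3][N:9]1c1ccccc1Cl` the methyl-bearing C6 is bonded to N9; in `C[C@@H:6]1[N:1]=[N:3][N:9](c2ccccc2Cl)[C@@H:4]1[N+](=O)[O-]` the nitro-bearing C4 is bonded to N9. The two products carry the same atoms, joined differently.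

The drawings leave the rest open, and charges and bond progress will come up, where the bond orders are of Wiberg's kind, in the IAO basis and the charges are IAO charges, at B3LYP-D3(BJ)/def2-SVP. Where does the charge sit on the reacting atoms as each path reaches its transition state? How high is each barrier? Do the two new bonds on each path grow at one pace, or does one of them get there sooner?

Take the charges, one path at a time. For the pairing of C4 with the end nitrogen, the calculation places -0.12 e on N1 at the transition state of the nitro-bearing carbon at terminal nitrogen path, -0.13 e on C4 and -0.06 e on C6. Now the other pairing, whose reacting atoms form a ring of five atoms at the transition state. The optimised structure there carries -0.14 e on N1 at the transition state of the nitro-bearing carbon at substituted nitrogen path, -0.09 e on C4 and -0.09 e on C6.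

Now the height of each climb. The level is ωB97M-V/def2-TZVP//B3LYP-D3(BJ)/def2-SVP in the gas phase, the energies are given in electronic energy and a barrier is counted from the separated molecules, unless something else is named. In the calculation, going from the nitro-bearing carbon at substituted nitrogen path to the nitro-bearing carbon at terminal nitrogen path lowers the barrier in electronic energy above the separated molecules at ωB97M-V/def2-TZVP//B3LYP-D3(BJ)/def2-SVP in the gas phase by 1.5 kcal/mol, from 16.2 kcal/mol to 14.7 kcal/mol. The nitro-bearing carbon at terminal nitrogen path is favoured over the nitro-bearing carbon at substituted nitrogen path, of the paths computed.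

What sets the two transition states apart? The place to look is how evenly the two new bonds have grown on each path. The synchronicity at the transition state of the nitro-bearing carbon at terminal nitrogen path, 0.95, is larger than that at the transition state of the nitro-bearing carbon at substituted nitrogen path, 0.79. Taking the bonds one pair at a time, at the transition state of the nitro-bearing carbon at terminal nitrogen path, N9-C6 and N1-C4 are about equally far along. On the other path, N1-C6 is further along than N9-C4 at the transition state of the nitro-bearing carbon at substituted nitrogen path.

How far along the road has each path come by then? The transition state is early in both paths, and the two paths are about the same in the mean share of their change in bond order that the two forming bonds have made and the charge on N9, all at the transition state.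

Next come the two rings themselves, the products drawn above, each measured against the starting molecules. The reaction energy in electronic energy between the separate, relaxed molecules of the two sides at ωB97M-V/def2-TZVP//B3LYP-D3(BJ)/def2-SVP in the gas phase on the nitro-bearing carbon at substituted nitrogen path, -36.6 kcal/mol, is lower than that on the nitro-bearing carbon at terminal nitrogen path, -31.9 kcal/mol.

Last, the same two barriers at the level used for the geometries. The barrier in electronic energy above the separated molecules at B3LYP-D3(BJ)/def2-SVP in the gas phase on the nitro-bearing carbon at substituted nitrogen path, 10.3 kcal/mol, and that on the nitro-bearing carbon at terminal nitrogen path, 10.3 kcal/mol, are about the same.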